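Look at what sits on the reacting atoms: `[CH2:4]=[N+:5]=[N-:1].C/[CH:2]=[CH:3]/Sc1ccccc1>>C[C@H:2]1[CH2:4][N:5]=[N:1][C@@H:3]1Sc1ccccc1`. On the left you have diazomethane, whose end carbon C4 carries two hydrogens. C4 is joined to N5, which bears the formal plus charge, and N5 is joined to N1, which bears the formal minus charge and has no further substituent. Beside it stands an alkene with two different ends. C2 carries a methyl group and one hydrogen; C3 carries a phenylthio group and one hydrogen, with the sulfur directly on the carbon. The drawing puts the methyl group and the sulfur trans across C2-C3.

Which end of the alkene meets which end of diazomethane? Read the product: C4 is bonded to C2, the carbon with the methyl group, and N1 is bonded to C3, the carbon with the sulfur. So C4-C2 and N1-C3 form in the same step, and the product is a ring of five atoms: C2, C4, N5, N1 and C3. What becomes of the multiple bonds? C2-C3 drops to a single bond and C4-N5 drops to a single bond, and N5-N1 is drawn double on both sides of the arrow. Do the formal charges remain? No: the product is drawn with none. Is anything lost? No: every atom of both reactants stands in the product, and the methyl and phenylthio groups stay on their carbons. The phenyl ring on the sulfur takes no part in the bond changes as drawn, and C2 and C3 are stereocentres in the product.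

At the transition state, the reacting atoms C2, C3, C4, N5 and N1 form a ring of five atoms. How high is that transition state? Each number in a solvent rests on single points at the gas-phase geometries, in electronic energy at B3LYP-D3(BJ)/def2-SVP, and is set against the gas phase; the barrier is counted from the complex of the two partners; up to 0.5 kcal/mol counts as about the same. The calculation gives this step a barrier of 21.2 kcal/mol in the gas phase. With the conductor-like model, acetonitrile lowers the barrier by 1.1 kcal/mol; toluene lowers it by 0.5 kcal/mol: the second counts as about the same as in the gas phase. With SMD, acetonitrile lowers the barrier by 1.9 kcal/mol; toluene lowers it by 1.0 kcal/mol. The two continuum models part most for acetonitrile: SMD gives a barrier 0.8 kcal/mol lower than the conductor-like model. By charge is meant the IAO charge. The labelled atoms are the methylene carbon C4, the nitrogens N5 and N1, and the alkene carbons C2 and C3: at them C4-C2 and N1-C3 form, and C4-N5 and C2-C3 each drop to a single bond. Signs aside, the labelled atoms bear 0.24 e less charge at the transition state than at the reactant end of the path. In every 100 steps computed alike whose labelled atoms bear over 0.10 e less charge, signs aside, at the transition state, acetonitrile in the conductor-like model lowers the barrier in 31, raises it in 33 and leaves it about the same in 36: this step belongs to the 31 with the lower barrier; in SMD acetonitrile lowers this step's barrier.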